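The reactant `[CH2:7]=[N:1]C[CH:6](N)[O:8]C` is an open chain. C6 carries three heteroatom neighbours or links: the methoxy oxygen O8, a free amino group, and a methylene group that leads on to the imine nitrogen N1. N1 is doubly bonded to the terminal methylene carbon C7. In the product `C[O:8][CH2:7][N:1]1C[CH:6]1N` the nitrogen N1, the linking methylene carbon and C6 make up a three-membered ring, the amino group still sits on C6, and the methoxy group now hangs on C7 outside the ring. Reading one drawing against the other, C6-N1 forms, C7-O8 forms, C6-O8 breaks, and C7-N1 drops to a single bond. The reacting atoms N1, C6, O8 and C7 make a ring of four atoms at the transition state.

From the structures alone, the forecaster pictured an internal displacement at C6 by the lone pair of N1. The forecaster reasoned that the amino group on C6 would push as the methoxy oxygen leaves, so that departure of O8 from C6 should be the opening event. It reasoned that O8 would swing over to C7 only past the saddle point, and it therefore expected a descent in two stages, displacement and then capture. The saddle point itself was expected to lie midway along the bond changes. For the height of the barrier, the forecaster thought that the help from the amino group would be offset by the cost of closing the small ring and of separating charge without a medium.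

Two conventions are needed for following the path: by bond order is meant the Wiberg bond order in the IAO basis, by charge the IAO charge, and energies are given in electronic energy at B3LYP-D3(BJ)/def2-SVP in the gas phase, unless something else is named, and a barrier is counted from the minimum at the reactant end of the path.

The place to look at is the middle of the path, where the oxygen stands between its two carbon atoms and the distance from N1 to C6 tells how the ring closure is doing: at 50% of the stretch of the path in which the bonds change the electronic energy at B3LYP-D3(BJ)/def2-SVP in the gas phase is 50.8 kcal/mol above the minimum at the reactant end of the path, with C6-N1 at 2.33 Å (bond order 0.17), C7-O8 at 1.55 Å (0.74), C6-O8 at 2.37 Å (0.16). This point is a close neighbour of the saddle point, for which the calculation says that the transition state comes at 48% of the stretch of the path in which the bonds change. With C7-O8 already largely formed here, the forecast that O8 would swing over to C7 only past the saddle point does not hold. On the position: the blind forecast that the transition state would be central holds: judged by how far the bond changes have come, the transition state is central.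

What remains to be looked at is the ring bond, and the end of the stretch shows where it stands once the oxygen has settled on C7: at 99% of the stretch of the path in which the bonds change the electronic energy at B3LYP-D3(BJ)/def2-SVP in the gas phase is 25.4 kcal/mol above the minimum at the reactant end of the path, with C6-N1 at 1.63 Å (bond order 0.81), C7-O8 at 1.42 Å (0.96), C6-O8 at 2.63 Å (0.02).

Do the three bonds change jointly or in sequence? For the ring bond against the leaving oxygen the calculation is definite: along the path C6-N1 lags behind C6-O8. For the ring bond against the arriving oxygen likewise, along the path C6-N1 lags behind C7-O8. On the two bonds of the oxygen: the blind forecast that C6-O8 would change before C7-O8 along the path has the numbers leaning in its favour: the bond orders at the middle of the path put C6-O8 slightly ahead, though not by enough on every measure for a firm call. On the shape of the path: the forecast that the path would run in two stages does not hold: the path has a single stage.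

How high is the top? The calculation gives a barrier of 50.9 kcal/mol in electronic energy above the minimum at the reactant end of the path at B3LYP-D3(BJ)/def2-SVP in the gas phase. A single-point energy on the same geometries gives a barrier of 51.9 kcal/mol in electronic energy above the minimum at the reactant end of the path at ωB97M-V/def2-TZVP//B3LYP-D3(BJ)/def2-SVP in the gas phase. On the height: the blind forecast of 39.0 kcal/mol for the barrier in electronic energy above the minimum at the reactant end of the path at B3LYP-D3(BJ)/def2-SVP in the gas phase came out 11.9 kcal/mol too low.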